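`COC(=O)Cc1cc[c:7](-[c:1]2[n:2][o:8][c:5](=O)[o:3]2)cn1`

Bonds to keep straight here, by label: C7-N2, C7-C1, N2-O8 and C5-O3, all in this reaction: `COC(=O)Cc1cc[c:7](-[c:1]2[n:2][o:8][c:5](=O)[o:3]2)cn1>>COC(=O)Cc1cc[c:7]([N:2]=[C:1]=[O:3])cn1.O=[C:5]=[O:8]`. The step drawn here, read from left to right, is a loss of carbon dioxide from a dioxazolone to an isocyanate (the Lossen type).

Note for later: the left side is a single molecule, `COC(=O)Cc1cc[c:7](-[c:1]2[n:2][o:8][c:5](=O)[o:3]2)cn1`, a pyridine with two substituents para to each other. One is a five-membered dioxazolone ring, attached through one of its carbons. The other is a methylene that links the pyridine to a methyl ester, and the pyridine carbon holding that methylene is bonded to the pyridine nitrogen. Now the labels. C7 is the pyridine carbon that holds the heterocycle, and one ring carbon separates C7 from the pyridine nitrogen. C1 is the heterocycle's carbon bound to C7, and C1 also carries N2 and O3. N2 is bound to O8, O8 to C5, and C5 to O3; C5 also carries a carbonyl oxygen with no label.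

The right side has two molecules. One is the isocyanate `COC(=O)Cc1cc[c:7]([N:2]=[C:1]=[O:3])cn1`, where C7 is bound to N2 and double bonds stand on either side of C1, one to N2 and one to O3. The other is carbon dioxide, `O=[C:5]=[O:8]`, built from C5, O8 and the unlabelled carbonyl oxygen.

Reading across, C7 leaves C1 and passes to N2: C7-C1 breaks and C7-N2 forms. The heterocycle opens at N2-O8 and at C5-O3, both of which break. C1-O3 rises to a double bond, and O8-C5 rises to a double bond.

Electronic energies in the gas phase are used throughout; the two levels differ in how the energy is computed, not in the structures: the geometries are those of B3LYP-D3(BJ)/def2-SVP; by reaction energy is meant the difference between the separate, relaxed molecules of the two sides. At B3LYP-D3(BJ)/def2-SVP this step's reaction energy is -41.5 kcal/mol; at ωB97M-V/def2-TZVP it is -38.3 kcal/mol; the shift is +3.2 kcal/mol. For this class (256 counted steps), the shift has a median of +3.1 kcal/mol, eight of ten from +2.8 kcal/mol to +3.5 kcal/mol; among those counted, this step lies inside that span. On a further step of the class, the reaction energy at ωB97M-V/def2-TZVP is estimated as the one at B3LYP-D3(BJ)/def2-SVP plus 3.1 kcal/mol, usually to within 0.4 kcal/mol, that span's farthest reach from its median; that margin is on the change of level alone. Applied to this step, the rule turns -41.5 kcal/mol into -38.4 kcal/mol (plus 3.1 kcal/mol); the calculation at ωB97M-V/def2-TZVP has -38.3 kcal/mol, a gap of 0.1 kcal/mol, inside the margin.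

How often such an estimate holds was counted on some computed cases of the class; for further cases it may hold less often.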